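Shown `C[C:9]1=[CH:3]C[CH:8]=[CH:6]1.CCOC(=O)[C:1]#[CH:5]>>CCOC(=O)[C:1]1=[CH:5][C@@H:8]2C[C@H:3]1[C:9](C)=[CH:6]2`, the forecaster thought at once of the five-membered ring in the left-hand molecule. As drawn, from left to right, this step is a Diels-Alder reaction with an alkyne as the dienophile. Turning an acyl group about its bond to the alkyne carbon can give more than one saddle point, and only one of them is given here, so its barrier is not shown to be the lowest; in a check of twelve reactions of ester and ketone alkynes (b3lyp-d3bj with def2-svp, three starts each, one group turned) two or three were found, the next about as high as the lowest on ten. In this step partner A is `C[C:9]1=[CH:3]C[CH:8]=[CH:6]1`, which bears C3, C6, C8 and C9, and partner B is `[CH:5]#[C:1]C(=O)OCC`, which bears C1 and C5.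

Start with the drawing. In partner A the ring runs through C3, C9, C6 and C8, and a methylene carbon links C8 back to C3. Two double bonds sit in that ring, C3-C9 and C6-C8, and the single bond C9-C6 joins them. A methyl group stands on C9. In partner B a triple bond joins C1 and C5; C5 carries a hydrogen and C1 carries the ethyl ester group. The bonds to be made are C3-C1 and C8-C5, which tie the two ends of the four-carbon run in partner A to the two alkyne carbons. In the product C9-C6 is a double bond, C3-C9 and C6-C8 are single bonds, C1-C5 is a double bond, and the methylene carbon bridges C3 and C8. The ester group stays on C1 and the methyl group stays on C9.

The forecaster reasoned that the ring would lock the diene in the shape the reaction needs, with its ends close together. It reasoned that this should help the barrier. The forecaster argued that the methyl group would make partner A richer in electrons. It thought the ester group would make partner B an electron-poor partner. Alkynes should be somewhat less reactive than alkenes, and losing the straight line at the triple bond should cost distortion energy. The forecaster concluded that these costs would put the barrier above that of a typical alkene case.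

The forecaster expected push-pull polarisation to make the two new bonds unequal. It reasoned that C5 would be the more electrophilic alkyne carbon, and that C8-C5 would be the shorter bond and the more advanced. C3-C1 should be the longer one, next to the methyl-bearing carbon and ending on the ester-bearing carbon. The forecaster judged that both bonds would still be long next to finished single bonds, and that the alkyne would not yet have bent far. The forecaster concluded that the transition state would be early, in a strongly exothermic step.

The calculation locates a transition state with a single imaginary frequency of 438i cm-1, and the path has a single stage. Unless something else is named, barriers are counted from the separated molecules and given in electronic energy, in the gas phase, at B3LYP-D3(BJ)/def2-TZVP//B3LYP-D3(BJ)/def2-SVP. A first figure for the climb is a 9.1 kcal/mol barrier at B3LYP-D3(BJ)/def2-SVP in the gas phase, in electronic energy, above the separated molecules. Split between the partners, the 16.2 kcal/mol of electronic energy to distort partner A, the 10.1 kcal/mol of electronic energy to distort partner B and the electronic interaction energy of -17.2 kcal/mol between them add up to the barrier of 9.1 kcal/mol in electronic energy above the separated molecules at B3LYP-D3(BJ)/def2-SVP in the gas phase. The reference figure is a 12.9 kcal/mol barrier at B3LYP-D3(BJ)/def2-TZVP//B3LYP-D3(BJ)/def2-SVP in the gas phase, in electronic energy, above the separated molecules. The blind forecast of 17.0 kcal/mol for the barrier in electronic energy above the separated molecules at B3LYP-D3(BJ)/def2-TZVP//B3LYP-D3(BJ)/def2-SVP in the gas phase came out 4.1 kcal/mol too high. Over the whole step the calculation arrives at a reaction energy of -36.7 kcal/mol at B3LYP-D3(BJ)/def2-TZVP//B3LYP-D3(BJ)/def2-SVP in the gas phase, in electronic energy, between the separate, relaxed molecules of the two sides.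

Next come the electrons. By bond order is meant the Wiberg bond order in the IAO basis, by charge the IAO charge, at B3LYP-D3(BJ)/def2-SVP. Between the frontier orbitals of the partners, the gap from the HOMO of partner B to the LUMO of partner A at B3LYP-D3(BJ)/def2-SVP, 7.4 eV, is larger than the gap from the HOMO of partner A to the LUMO of partner B at B3LYP-D3(BJ)/def2-SVP, 4.5 eV. On charge, partner A has given up 0.18 e of charge at the transition state, and partner B has taken up 0.18 e of charge at the transition state.

Now to the distances across the gap, starting with the bond to the ester-bearing carbon. Here the calculation has C3-C1 at 2.43 Å at the transition state. The forecast of 2.35 Å for C3-C1 came out 0.08 Å too short, which counts as a hit. The bond to the hydrogen-bearing alkyne carbon comes in with C8-C5 at 2.08 Å, and the forecast of 2.15 Å for C8-C5 came out 0.07 Å too long, which counts as a hit. For scale, the finished bonds stand as C3-C1 at 1.54 Å at the product end of the path and C8-C5 at 1.54 Å.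

How far have the bonds come? The bond orders give C3-C1 with a bond order of 0.23 at the transition state and C8-C5 with a bond order of 0.41. The old framework of partner A shows C9-C6 with a bond order of 1.35, C3-C9 with a bond order of 1.48 and C6-C8 with a bond order of 1.42. The triple bond of partner B shows C1-C5 with a bond order of 2.41. Measured against the whole path, C3-C1 stands at 23% of its change in bond order, and C8-C5 stands at 41% of its change in bond order. On average the two forming bonds stand at 32% of their change in bond order. Of the stretching of the two forming bonds in the imaginary mode, C8-C5 makes up 69%. C8-C5 is further along than C3-C1 at the transition state. That brings up the look of the transition state as a whole: the blind forecast that the transition state would be early holds: this is an early transition state.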